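What does anyone have who meets this step with no calculation at hand? The forecaster had the structures, the bonds that change, the level and the medium. What it could not see was any number: neither an energy, nor a distance, nor a bond order. Everything has to start from the drawing: `F[C:3]1=[C:7](c2ccc(Cl)cc2)[O:10][C:1](=[O:6])[C:4]1=[O:2]>>[O+:6]#[C-:1].F[C:3]([C:7](c1ccc(Cl)cc1)=[O:10])=[C:4]=[O:2]`. As drawn, from left to right, this step is a loss of carbon monoxide from a furan-2,3-dione to an alpha-oxoketene.

What can be read off that drawing? The ring has five atoms: C1, C4, C3, C7 and O10. C1 and C4 each carry a carbonyl oxygen, O6 and O2. C3 carries the fluorine and C7 carries the aryl group. C1 is bonded to both O10 and C4, so the two bonds that break, O10-C1 and C1-C4, meet at one carbon. No bond forms as drawn. C1 leaves with O6, and C4 ends as the central carbon of the ketene, between C3 and O2. As drawn, O10-C7 rises to a double bond, C4-C3 rises to a double bond, C1-O6 rises to a triple bond, and C3-C7 drops to a single bond.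

From here on the argument is the forecaster's. The forecaster reasoned that repulsion between the adjacent carbonyl groups would weaken C1-C4 and that this bond would stretch most. It thought that lactone character would keep O10-C1 shorter, with lone-pair donation from O10 into the C1 carbonyl. It expected the great stability of the expelled diatomic to drive the step. It also expected the fluorine on C3 and the aryl group on C7 to stabilise the ketene somewhat, but was mistaken about the fluorine, which destabilises a ketene when bonded directly to it. The forecaster concluded with one figure for the barrier and one for each of the two distances. The forecaster judged the transition state central, with a geometry roughly midway.

Each of those guesses needs a number beside it, and the geometry is the place to begin. What are the two bonds like in the intact ring? The calculation starts from an O10-C1 distance of 1.39 Å at the reactant end of the path and a C1-C4 distance of 1.56 Å. What has become of the carbon-oxygen bond at the top of the path? The optimised structure has an O10-C1 distance of 2.24 Å at the transition state. The forecast of 1.70 Å for O10-C1 is 0.54 Å shorter than the calculated value. And the carbon-carbon bond? The same structure has a C1-C4 distance of 2.24 Å. The forecast of 2.10 Å for C1-C4 is 0.14 Å shorter than the calculated value and counts as a hit. The guess that C1-C4 would stretch most while O10-C1 stayed shorter does not hold: O10-C1 has stretched more.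

Distances alone say nothing about cost, so the energies have to be asked for next. Energies are given in enthalpy at ωB97M-V/def2-TZVP//B3LYP-D3(BJ)/def2-SVP in the gas phase and a barrier is counted from the reactant at its lowest located minimum, unless something else is named. What separates the two ends of the step? Computed for the step is a reaction energy that comes to 20.6 kcal/mol between the separate, relaxed molecules of the two sides, in enthalpy at ωB97M-V/def2-TZVP//B3LYP-D3(BJ)/def2-SVP in the gas phase. And how high is the climb between them? The calculation gives a barrier that comes to 30.9 kcal/mol above the reactant at its lowest located minimum, in enthalpy at ωB97M-V/def2-TZVP//B3LYP-D3(BJ)/def2-SVP in the gas phase. The blind forecast of 30.0 kcal/mol for the barrier in enthalpy above the reactant at its lowest located minimum at ωB97M-V/def2-TZVP//B3LYP-D3(BJ)/def2-SVP in the gas phase lies 0.9 kcal/mol under the calculated value and counts as a hit.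

There remains the look of the transition state, and a distance is a poor measure of that by itself. What is needed is a measure of how much bonding is left. The charges are IAO charges and the bond orders are of Wiberg's kind, in the IAO basis, at B3LYP-D3(BJ)/def2-SVP. The two breaking bonds show an O10-C1 bond order of 0.15 at the transition state and a C1-C4 bond order of 0.24. What of the bonds that stay in the fragments? The ketene end has a C4-C3 bond order of 1.44 and a C4-O2 bond order of 2.02. The ketone end has an O10-C7 bond order of 1.62 and a C3-C7 bond order of 1.13, and the departing carbon has a C1-O6 bond order of 2.45.

Do the charges on the atoms of the breaking bonds move as well? O10 shows a charge of -0.32 e on O10 at the reactant end of the path and a charge of -0.43 e on O10 at the transition state. C1 shows a charge of 0.47 e on C1 at the reactant end of the path and a charge of 0.23 e on C1 at the transition state. C4 shows a charge of 0.27 e on C4 at the reactant end of the path and a charge of 0.42 e on C4 at the transition state.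

How far have the bond orders travelled toward the products? O10-C1 has covered 86% of the way to its product bond order at the transition state, and C1-C4 has covered 72% of the way to its product bond order. The two breaking bonds have made 79% of their change in bond order on average. Does anything interrupt the path on the way? The path has a single stage. Where, then, does the saddle point stand? The blind forecast that the transition state would be central does not hold: the saddle point is late.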